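The vinyl member is drawn as `C=C[N:7]=[N+:4]=[N-:6].FC[C:9]#[CH:2]>>C=C[n:7]1[n:4][n:6][c:9](CF)[cH:2]1`. The azide `C=C[N:7]=[N+:4]=[N-:6]` carries a vinyl group on N7, an atom that gains a bond, and the double bond of that group stands directly on N7. The alkyne `[CH:2]#[C:9]CF` has a hydrogen on C2 and a fluoromethyl group on C9. N7-C2 forms and N6-C9 forms, and these two new bonds close the ring of `C=Cn1cc(CF)nn1`.

In the allyl member the azide is `C=CC[N:7]=[N+:4]=[N-:6]`. One saturated carbon now stands between N7 and the double bond, and the alkyne is unchanged. The one change sits on a reacting atom.

What should that change do to the barrier? The forecaster reasoned that the allyl group would behave toward the azide as a simple alkyl substituent. The vinyl double bond was thought to conjugate with the azide and to stabilize the separated molecule. The forecaster expected a good part of that conjugation to be lost at the transition state, and it expected the loss to appear as a higher barrier for the vinyl member. The vinyl group should also draw electron density from the azide and weaken its main interaction with the alkyne. The forecaster concluded that the allyl member would have the lower barrier, and it guessed the size of the gap.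

Unless the sentence names something else, read every energy as electronic energy at ωB97M-V/def2-TZVP on geometries from B3LYP-D3(BJ)/def2-SVP in the gas phase and every barrier as measured from the separated molecules. On the order of the two members, the blind forecast that the allyl member would have the lower barrier holds: the barrier in electronic energy above the separated molecules at ωB97M-V/def2-TZVP//B3LYP-D3(BJ)/def2-SVP in the gas phase for the allyl member, 17.0 kcal/mol, is lower than that for the vinyl member, 18.4 kcal/mol. The blind forecast of 1.5 kcal/mol for the gap by which the allyl member would lie below the other, both barriers taken in electronic energy above the separated molecules at ωB97M-V/def2-TZVP//B3LYP-D3(BJ)/def2-SVP in the gas phase, came out 0.1 kcal/mol too large, which counts as a hit. With the allyl group on N7 in place of the vinyl group, the barrier in electronic energy above the separated molecules at ωB97M-V/def2-TZVP//B3LYP-D3(BJ)/def2-SVP in the gas phase of the allyl member lies 1.4 kcal/mol below that of the vinyl member.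

How far has each new bond come at the transition state? Bond orders are Wiberg bond orders in the IAO basis and charges are IAO charges, at B3LYP-D3(BJ)/def2-SVP. The varied group stands on N7. The bond to ask about next is N7-C2. The vinyl member shows N7-C2 measuring 2.19 Å at the transition state of the vinyl member, and the allyl member shows N7-C2 measuring 2.16 Å at the transition state of the allyl member. The other new bond starts at the opposite end of the azide, on N6. N6-C9 at the transition state of the allyl member, 2.23 Å, is longer than that bond at the transition state of the vinyl member, 2.19 Å.

How evenly do the two bonds form within each member? N7-C2 at the transition state of the vinyl member, 2.19 Å, and N6-C9, 2.19 Å, are about the same, and at the transition state of the vinyl member, N7-C2 and N6-C9 are about equally far along. N6-C9 at the transition state of the allyl member, 2.23 Å, is longer than N7-C2, 2.16 Å, and N7-C2 and N6-C9 are about equally far along at the transition state of the allyl member.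

What charge sits on the two ends of the azide? The charge on N7 at the transition state of the vinyl member, -0.16 e, is more positive than that at the transition state of the allyl member, -0.19 e. At the opposite end, the charge on N6 at the transition state of the vinyl member, -0.15 e, is more positive than that at the transition state of the allyl member, -0.18 e. On the alkyne side, the two members are about the same in the charge on C2 and the charge on C9, all at the transition state.

Where on the path does the saddle point lie? The transition state is early in both members.

Where does the step end? The allyl member finishes at `C=CCn1cc(CF)nn1`, the counterpart of the vinyl product. The reaction energy in electronic energy between the separate, relaxed molecules of the two sides at ωB97M-V/def2-TZVP//B3LYP-D3(BJ)/def2-SVP in the gas phase for the vinyl member, -74.4 kcal/mol, is higher than that for the allyl member, -77.1 kcal/mol.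

How does the pair look at the level of the geometries? The barrier in electronic energy above the separated molecules at B3LYP-D3(BJ)/def2-SVP in the gas phase for the allyl member, 11.1 kcal/mol, is lower than that for the vinyl member, 12.2 kcal/mol.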